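In `COC(=O)[C@H]1[C@H](C(F)(F)F)[C@@H:3]2[CH:1]=[CH:5][C@H:8]1[N:6]=[N:2]2>>COC(=O)[C@H]1[C@H](C(F)(F)F)[CH:3]=[CH:1][CH:5]=[CH:8]1.[N:6]#[N:2]`, the bonds that have to be broken are C8-N6 and N2-C3. As drawn, from left to right, this step is a retro-Diels-Alder loss of dinitrogen from the bicyclic adduct of an azine and an alkene. The reactant is one bicyclic molecule with eight ring atoms, six of them carbon and two nitrogen. Three bridges of two atoms each span the bridgehead carbons C3 and C8, and each bridgehead carries one hydrogen. The first bridge is the nitrogen pair N6 and N2, joined by a double bond, with N6 bonded to C8 and N2 bonded to C3. The second is the alkene unit C1-C5, with C1 bonded to C3 and C5 bonded to C8. The third consists of two saturated, unlabelled carbons: the one bonded to C3 bears the trifluoromethyl group, and the one bonded to C8 bears the methyl ester group. Both of these carbons and both bridgeheads are drawn with a defined configuration. The product side holds two separate molecules. One is dinitrogen, built from N6 and N2 alone. The other is a six-membered carbocycle with two ring double bonds. With C8-N6 and N2-C3 gone, N6-N2 rises to a triple bond. In the carbon ring, C3-C1 rises to a double bond, C8-C5 rises to a double bond, and C1-C5 drops to a single bond between them. C3 and C8 end as the outer carbons of this four-carbon diene unit, each with one hydrogen and each bonded to one carbon of the former third bridge. Electronic energies in the gas phase are used throughout; the geometries come from B3LYP-D3(BJ)/def2-SVP and stay the same at both levels; each reaction energy is taken between the separate, relaxed molecules of the two sides. At M06-2X/def2-TZVP this step's reaction energy is -40.5 kcal/mol; at ωB97M-V/def2-TZVP it is -38.4 kcal/mol; the shift is +2.1 kcal/mol. Over 538 counted steps of this class, the shift has its median at +2.1 kcal/mol; +1.8 kcal/mol to +2.5 kcal/mol holds eight of ten; this step, one of those counted, lies inside that span. For a further step of this class, add 2.1 kcal/mol to the value at M06-2X/def2-TZVP, and the result estimates that step's reaction energy at ωB97M-V/def2-TZVP, with a margin of 0.4 kcal/mol, that span's farthest reach from its median; what the margin covers is the shift's spread among the counted steps, not the error of either level. Worked on this step, -40.5 kcal/mol plus 2.1 kcal/mol makes -38.4 kcal/mol: the value at ωB97M-V/def2-TZVP, to the tenth.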